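`O=[N+]([O-])c1cccc([N:9]=[N+:8]=[N-:1])c1.COC(=O)[C:3]#[N:4]`

Two bonds have to be made here, N9-C3 and N1-N4, and we put them on the board with the whole reaction: `O=[N+]([O-])c1cccc([N:9]=[N+:8]=[N-:1])c1.COC(=O)[C:3]#[N:4]>>COC(=O)[c:3]1[n:9](-c2cccc([N+](=O)[O-])c2)[n:8][n:1][n:4]1`.

As drawn, from left to right, this step is a 1,3-dipolar cycloaddition of an organic azide to a nitrile.

Let us read the structures slowly. In the azide, N9 carries the benzene ring with its nitro group, N8 stands in the middle with a formal plus charge, and N1 is the end nitrogen with a formal minus charge. In the partner, C3 carries the ester group and has a triple bond to N4. The product `COC(=O)[c:3]1[n:4][n:1][n:8][n:9]1-c1cccc([N+](=O)[O-])c1` has a ring of five atoms: C3, N9, N8, N1 and N4. The drawing marks no bond as broken.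

Our saddle point and the minima on both sides are optimised at B3LYP-D3(BJ)/def2-SVP, and every other level we discuss is a single point on those geometries. So we have two questions for the board. How high is the barrier at each level? And how far does each number stand from the one at the geometry's own level?

We need a convention before we write any energy: what follows is electronic energy at B3LYP-D3(BJ)/def2-SVP in the gas phase wherever nothing else is named, with each barrier counted from the separated molecules. The calculation starts us off with a barrier in electronic energy above the separated molecules at B3LYP-D3(BJ)/def2-SVP in the gas phase that comes to 16.3 kcal/mol. We write down a barrier in electronic energy above the separated molecules at PBE0-D3(BJ)/def2-TZVP//B3LYP-D3(BJ)/def2-SVP in the gas phase that comes to 19.3 kcal/mol. Next to that goes a barrier in electronic energy above the separated molecules at ωB97M-V/def2-TZVP//B3LYP-D3(BJ)/def2-SVP in the gas phase that comes to 21.8 kcal/mol. The third single point brings a barrier in electronic energy above the separated molecules at ωB97X-D/def2-TZVP//B3LYP-D3(BJ)/def2-SVP in the gas phase that comes to 24.5 kcal/mol.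

Now the two ends of the step, reactants on one side and product on the other. What separates them? Our column opens with a reaction energy in electronic energy between the separate, relaxed molecules of the two sides at B3LYP-D3(BJ)/def2-SVP in the gas phase that comes to -31.3 kcal/mol. Beneath it we write a reaction energy in electronic energy between the separate, relaxed molecules of the two sides at PBE0-D3(BJ)/def2-TZVP//B3LYP-D3(BJ)/def2-SVP in the gas phase that comes to -36.0 kcal/mol. Then comes a reaction energy in electronic energy between the separate, relaxed molecules of the two sides at ωB97M-V/def2-TZVP//B3LYP-D3(BJ)/def2-SVP in the gas phase that comes to -33.3 kcal/mol. The column closes with a reaction energy in electronic energy between the separate, relaxed molecules of the two sides at ωB97X-D/def2-TZVP//B3LYP-D3(BJ)/def2-SVP in the gas phase that comes to -31.5 kcal/mol.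

Back to the barriers, to take up our second question, with the levels in the same order. In electronic energy in the gas phase, the change from B3LYP-D3(BJ)/def2-SVP to PBE0-D3(BJ)/def2-TZVP//B3LYP-D3(BJ)/def2-SVP raises the barrier, counted from the separated molecules, by 3.0 kcal/mol. On the next line of the board, in electronic energy in the gas phase, the change from B3LYP-D3(BJ)/def2-SVP to ωB97M-V/def2-TZVP//B3LYP-D3(BJ)/def2-SVP raises the barrier, counted from the separated molecules, by 5.5 kcal/mol. And on the line beneath it, in electronic energy in the gas phase, the change from B3LYP-D3(BJ)/def2-SVP to ωB97X-D/def2-TZVP//B3LYP-D3(BJ)/def2-SVP raises the barrier, counted from the separated molecules, by 8.2 kcal/mol.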